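`CC/[CH:6]=[S+:5]/[O-:7].COC(=O)C[C:2]#[CH:9]`

An ethyl group and a hydrogen sit on C6 of the sulfine, and a methylene group carrying the methyl ester sits on C2 of the alkyne, in `CC/[CH:6]=[S+:5]/[O-:7].COC(=O)C[C:2]#[CH:9]>>CC[C@H:6]1[S:5][O:7][CH:9]=[C:2]1CC(=O)OC`. The step drawn here, read from left to right, is a 1,3-dipolar cycloaddition of a sulfine (a thiocarbonyl oxide) to an alkyne. This sulfine has two forms, and this step starts from the one with the larger group on carbon across from the oxygen; its barrier and reaction energy count from that form alone. In the sulfine, C6 is doubly bonded to S5, which bears a formal positive charge and is joined to O7, which bears a formal negative charge. In the alkyne, C9 is the end carbon and carries a hydrogen, while C2 is the inner carbon; the methylene stands between C2 and the carbonyl carbon of the ester. Two bonds form: C6-C2 joins the sulfine carbon to the substituted alkyne carbon, and O7-C9 joins the sulfine oxygen to the alkyne carbon that bears the hydrogen. C6-S5 drops to a single bond. C2-C9, a triple bond in the alkyne, is a double bond in the product. The product is a ring of five atoms, C6, S5, O7, C9 and C2, and it carries no formal charges. C6 is a stereocentre in the product. Nothing was optimised in a solvent model: the gas-phase geometries are kept, and the energy in such a model is computed on them as they are; the level is B3LYP-D3(BJ)/def2-SVP throughout, and the kind of energy is electronic; barriers are heights above the separated molecules. From the gas phase to a conductor-like polarizable continuum model of acetonitrile this step's barrier goes from 11.0 kcal/mol to 14.4 kcal/mol; the shift with the change of medium is +3.4 kcal/mol. With 695 steps of this class counted, the shift of the barrier has +3.1 kcal/mol as its median and +1.5 kcal/mol to +4.2 kcal/mol as the span of eight in ten; this step, itself counted, lies within that span. Should a further step of the class come up, the barrier in the gas phase plus 3.1 kcal/mol serves as the estimate of the one in the conductor-like model of acetonitrile; the margin that goes with the estimate is 1.6 kcal/mol (so far does the span reach from its median); the margin takes up the spread of the shift: how near a continuum model comes to a real solvent is another matter; the margin of this class is larger than half of its median shift (1.6 kcal/mol against 3.1 kcal/mol): in eight of ten counted steps the barrier shifts the same way, by +1.5 kcal/mol at one end and +4.2 kcal/mol at the other. Carried out on this step, the rule gives 11.0 kcal/mol plus 3.1 kcal/mol, that is 14.1 kcal/mol; the barrier computed in the conductor-like model of acetonitrile is 14.4 kcal/mol; the gap, 0.3 kcal/mol, lies inside the margin; with nothing added the gap would be 3.4 kcal/mol. A basis as small as def2-SVP describes oxidised sulfur poorly. B3LYP-D3(BJ)/def2-SVP puts this step's gas-phase barrier too low: on the same geometries ωB97M-V/def2-TZVP gives 21.8 kcal/mol.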